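Student: Where along the ring closure of this triene does the top of the hill come, and how high is it?

Start with what the drawing shows. The reactant `Cc1ccc(/[CH:3]=[CH:2]/[CH:6]=[CH:8]\[CH:1]=[CH2:5])cc1` is a chain of six carbons, C3, C2, C6, C8, C1 and C5, with three double bonds. C3 carries the tolyl ring, whose methyl group sits at the opposite end of that ring. C5 is an unsubstituted methylene end. In the product `Cc1ccc([C@H:3]2[CH2:5][CH:1]=[CH:8][CH:6]=[CH:2]2)cc1` the two ends of the chain are joined, so a six-membered ring with two double bonds has closed and C3 has become a stereocentre. As drawn, C5-C3 forms. C5-C1, C8-C6 and C2-C3 each drop to a single bond, while C1-C8 and C6-C2 each rise to a double bond. Nothing breaks.

What would one expect from that alone? The forecaster reasoned that a single bond-forming event with no intermediate should give a path in one stage. It reasoned that trading a pi bond for a sigma bond would release some energy, so that the transition state should not be late. The forecaster judged the new bond to be only partly made there, and it concluded that the transition state would be central. For the height, the forecaster assumed an extended chain as the starting minimum, so that part of the cost would be conformational. It thought the aryl group would steady both the reactant and the transition state, so that its net effect should be small. The forecaster weighed this against the intrinsic cost of such closures to arrive at its barrier.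

Now walk the path. Two conventions come along: unless something else is named, an energy here is an electronic energy at B3LYP-D3(BJ)/def2-SVP in the gas phase, and a barrier is counted from the minimum at the reactant end of the path, and the bond orders are of Wiberg's kind, in the IAO basis. The distance to watch is the one between the two chain ends. On the way to the top, at 25% of the stretch of the path in which the bonds change the electronic energy at B3LYP-D3(BJ)/def2-SVP in the gas phase is 15.5 kcal/mol above the minimum at the reactant end of the path, with C5-C3 at 2.52 Å (bond order 0.16). Where is the top itself? In the calculation, the transition state comes at 46% of the stretch of the path in which the bonds change. On that position: the blind forecast that the transition state would be central does not hold: judged by how far the bond changes have come, the transition state is early. The climb comes out as a barrier of 19.0 kcal/mol in electronic energy above the minimum at the reactant end of the path at B3LYP-D3(BJ)/def2-SVP in the gas phase. A single-point energy on the same geometries gives a barrier of 21.2 kcal/mol in electronic energy above the minimum at the reactant end of the path at ωB97M-V/def2-TZVP//B3LYP-D3(BJ)/def2-SVP in the gas phase. As for the height, the blind forecast of 29.0 kcal/mol for the barrier in electronic energy above the minimum at the reactant end of the path at B3LYP-D3(BJ)/def2-SVP in the gas phase was 10.0 kcal/mol too high. Beyond the top, look at the same pair of atoms again near the product end, where at 99% of the stretch of the path in which the bonds change the electronic energy at B3LYP-D3(BJ)/def2-SVP in the gas phase is 5.3 kcal/mol below the minimum at the reactant end of the path, with C5-C3 at 1.69 Å (bond order 0.93). The blind forecast that the path would run in one stage holds: the path has a single stage.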